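A: Start from what is drawn in `N/[CH:3]=[C:7](/N)N[C:4](O)=[O:8]`. C3 carries one amino group and one hydrogen. C7 carries an amino group of its own and the nitrogen that links it to C4. C4 bears a hydroxyl group and the doubly bonded O8.

B: And the product?

A: It is `N[C@H:3]1[O:8][C@@:4]2(O)N[C@:7]21N`. Two new bonds are needed. C4-C7 forms, which closes a three-membered ring through the linking nitrogen. C3-O8 forms, which closes a four-membered ring of C3, O8, C4 and C7. In the drawing C7-C3 drops to a single bond, and C4-O8 drops to a single bond as well.

B: What would one expect from that alone?

A: A forecaster who saw only the structures reasoned that C7 should reach for C4 at the outset, since the linking nitrogen was thought to keep the two carbons near each other. The forecaster pictured negative charge gathering on O8 and an iminium-like C3. It reasoned that O8 would swing onto C3 only afterwards. The forecaster concluded that the path would pass one transition state yet run in two recognizable stages.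

B: And the position of the transition state, and its height?

A: The forecaster argued that the product should lie high above the reactant, so the transition state should come late. The forecaster judged that two small fused rings and a ring closure without pericyclic allowance should make the barrier high.

B: Then fix the conventions and walk the path.

A: For the energies, the level is B3LYP-D3(BJ)/def2-SVP in the gas phase and the energies are given in electronic energy, unless something else is named; a barrier is counted from the minimum at the reactant end of the path. For the bonds, by bond order is meant the Wiberg bond order in the IAO basis, by charge the IAO charge.

B: Where do the four reacting atoms stand at the start of the stretch?

A: The calculation gives a point there: 1% into the stretch of the path in which the bonds change, the electronic energy at B3LYP-D3(BJ)/def2-SVP in the gas phase stands at 35.0 kcal/mol above the minimum at the reactant end of the path; C4-C7 is 2.01 Å long (bond order 0.10), C3-O8 is 2.71 Å long (0.02).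

B: How do the oxygen and its carbon partner stand further on?

A: In the calculation, 75% into that stretch the energy stands at 73.8 kcal/mol; C4-C7 is 1.46 Å long (bond order 0.89), C3-O8 is 1.96 Å long (0.47).

B: Which of the two new bonds changes when?

A: On the sequence: the blind forecast that C4-C7 would change before C3-O8 along the path holds: along the path C4-C7 changes before C3-O8.

B: Does the path divide into parts?

A: On its shape: the forecast that the path would run in two stages does not hold: the path runs in one stage.

B: Where is the transition state along the stretch?

A: In the calculation the transition state lies at 56% of the stretch of the path in which the bonds change. On its position: the blind forecast that the transition state would be late does not hold: judged by how far the bond changes have come, the transition state is central.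

B: How high is the top?

A: The calculation gives a barrier of 76.1 kcal/mol in electronic energy above the minimum at the reactant end of the path at B3LYP-D3(BJ)/def2-SVP in the gas phase. On the same geometries the second method gives a barrier of 71.6 kcal/mol in electronic energy above the minimum at the reactant end of the path at ωB97M-V/def2-TZVP//B3LYP-D3(BJ)/def2-SVP in the gas phase.

B: And the number put forward from the structures?

A: On the height: the blind forecast of 45.0 kcal/mol for the barrier in electronic energy above the minimum at the reactant end of the path at B3LYP-D3(BJ)/def2-SVP in the gas phase lies 31.1 kcal/mol under the calculated value.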